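`C[C:2](/[CH:3]=[C:7](/C(=O)C(F)(F)F)[CH:6]=[CH2:8])=[C:4]=O`

What is the barrier of the step below, and how does the figure depend on the kind of energy, the level of theory and the medium?

The reactant has a ketene at one end: C4 is double-bonded to oxygen and to C2, and C2 bears a methyl group. At the other end stands a vinyl group, whose methylene carbon C8 is bonded to C6. C6 is bonded to C7, which carries the trifluoroacetyl group, and C3 links C7 to C2. The step as drawn is `C[C:2](/[CH:3]=[C:7](/C(=O)C(F)(F)F)[CH:6]=[CH2:8])=[C:4]=O>>C[C:2]1=[CH:3][C:7](C(=O)C(F)(F)F)=[CH:6][CH2:8][C:4]1=O`. The new bond C4-C8 forms, C4-C2, C3-C7 and C6-C8 drop to single bonds, and C2-C3 and C6-C7 rise to double bonds. The product has a six-membered ring. As drawn, from left to right, this step is a six-electron ring closure of a dienylketene to a cyclohexa-2,4-dienone.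

How high is the saddle point, and what happens to that figure as each choice changes? In what comes, energies are given in electronic energy at ωB97M-V/def2-TZVP//B3LYP-D3(BJ)/def2-SVP in the gas phase, unless something else is named, and a barrier is counted from the minimum at the reactant end of the path. The calculation places the step at a barrier in electronic energy above the minimum at the reactant end of the path at ωB97M-V/def2-TZVP//B3LYP-D3(BJ)/def2-SVP in the gas phase that comes to 7.9 kcal/mol.

Now the kind of energy. Zero-point energy enters with a barrier in electronic energy with zero-point energy above the minimum at the reactant end of the path at ωB97M-V/def2-TZVP//B3LYP-D3(BJ)/def2-SVP in the gas phase that comes to 7.6 kcal/mol. Next stands a barrier in enthalpy above the minimum at the reactant end of the path at ωB97M-V/def2-TZVP//B3LYP-D3(BJ)/def2-SVP in the gas phase that comes to 7.0 kcal/mol. Then comes a barrier in free energy (harmonic, 1 atm) above the minimum at the reactant end of the path at ωB97M-V/def2-TZVP//B3LYP-D3(BJ)/def2-SVP in the gas phase that comes to 8.5 kcal/mol. A separate treatment of the low modes leads to a barrier in free energy (low modes after Grimme, 1 atm) above the minimum at the reactant end of the path at ωB97M-V/def2-TZVP//B3LYP-D3(BJ)/def2-SVP in the gas phase that comes to 8.3 kcal/mol. The standard state of a free energy for a dissolved species is the agreed concentration at which every species is counted. On that footing the harmonic treatment shows a barrier in free energy (harmonic, 1 M) above the minimum at the reactant end of the path at ωB97M-V/def2-TZVP//B3LYP-D3(BJ)/def2-SVP in the gas phase that comes to 8.5 kcal/mol. The low-mode treatment shows a barrier in free energy (low modes after Grimme, 1 M) above the minimum at the reactant end of the path at ωB97M-V/def2-TZVP//B3LYP-D3(BJ)/def2-SVP in the gas phase that comes to 8.3 kcal/mol.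

What does the level of theory do to the barrier? Keeping the structures of the saddle point and of the minima on both sides as B3LYP-D3(BJ)/def2-SVP gave them, the barrier in electronic energy above the minimum at the reactant end of the path in the gas phase is 4.7 kcal/mol at B3LYP-D3(BJ)/def2-SVP, 4.3 kcal/mol at B3LYP-D3(BJ)/6-31G(d), 5.3 kcal/mol at B3LYP-D3(BJ)/def2-TZVP, 3.9 kcal/mol at PBE0-D3(BJ)/def2-SVP and 7.9 kcal/mol at ωB97M-V/def2-TZVP. Measured against the level of the geometry itself, in electronic energy in the gas phase, the change from B3LYP-D3(BJ)/def2-SVP to B3LYP-D3(BJ)/6-31G(d)//B3LYP-D3(BJ)/def2-SVP moves the barrier, counted from the minimum at the reactant end of the path, by 0.4 kcal/mol, which counts as about the same. For the larger basis set, in electronic energy in the gas phase, the change from B3LYP-D3(BJ)/def2-SVP to B3LYP-D3(BJ)/def2-TZVP//B3LYP-D3(BJ)/def2-SVP moves the barrier, counted from the minimum at the reactant end of the path, by 0.6 kcal/mol, which counts as about the same. For the other functional, in electronic energy in the gas phase, the change from B3LYP-D3(BJ)/def2-SVP to PBE0-D3(BJ)/def2-SVP//B3LYP-D3(BJ)/def2-SVP moves the barrier, counted from the minimum at the reactant end of the path, by 0.8 kcal/mol, which counts as about the same.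

What does a continuum medium do to the barrier? For acetonitrile, going from the gas phase to a conductor-like polarizable continuum model of acetonitrile at B3LYP-D3(BJ)/def2-SVP, in electronic energy, moves the barrier, counted from the minimum at the reactant end of the path, by 0.0 kcal/mol, which counts as about the same, and going from the gas phase to the SMD (solvation model based on density) continuum model of acetonitrile at B3LYP-D3(BJ)/def2-SVP, in electronic energy, moves the barrier, counted from the minimum at the reactant end of the path, by 0.2 kcal/mol, which counts as about the same. For toluene, going from the gas phase to a conductor-like polarizable continuum model of toluene at B3LYP-D3(BJ)/def2-SVP, in electronic energy, moves the barrier, counted from the minimum at the reactant end of the path, by 0.0 kcal/mol, which counts as about the same, and going from the gas phase to the SMD (solvation model based on density) continuum model of toluene at B3LYP-D3(BJ)/def2-SVP, in electronic energy, moves the barrier, counted from the minimum at the reactant end of the path, by 0.2 kcal/mol, which counts as about the same.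

Where does the step lead? The step has a reaction energy in electronic energy between the minima at the two ends of the path at B3LYP-D3(BJ)/def2-SVP in the gas phase that comes to -31.3 kcal/mol. It also has a reaction energy in electronic energy between the minima at the two ends of the path at ωB97M-V/def2-TZVP//B3LYP-D3(BJ)/def2-SVP in the gas phase that comes to -32.3 kcal/mol.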